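In `Clc1ccc([N:8]=[N+:1]=[N-:3])cc1` the nitrogen N8 carries a chlorophenyl ring, with the chlorine opposite the azide on that ring; N1 is the central nitrogen of the azide and N3 its terminal one. In `O=C1OC(=O)[CH:6]=[CH:5]1` the alkene carbons C5 and C6 each carry one carbonyl group. The two carbonyl groups are linked through an oxygen atom, which closes a five-membered anhydride ring. The step as drawn is `Clc1ccc([N:8]=[N+:1]=[N-:3])cc1.O=C1OC(=O)[CH:6]=[CH:5]1>>O=C1OC(=O)[C@H:6]2[N:3]=[N:1][N:8](c3ccc(Cl)cc3)[C@@H:5]12`. As drawn, from left to right, this step is a 1,3-dipolar cycloaddition of an azide to an alkene. Two new bonds appear, N8-C5 and N3-C6, so the two ends of the azide attach to the two alkene carbons. C5-C6 drops to a single bond, and N8-N1 drops to a single bond. At the transition state the reacting atoms form a ring of five atoms.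

One saddle point stands between these structures. How high is it? From which starting point is its height counted? And how far does the figure move when the same geometries are taken to other levels of theory?

A barrier needs a convention: unless something else is named, barriers are counted from the separated molecules and given in electronic energy, in the gas phase, at ωB97M-V/def2-TZVP//B3LYP-D3(BJ)/def2-SVP. For this saddle point the calculation gives a 16.3 kcal/mol barrier at ωB97M-V/def2-TZVP//B3LYP-D3(BJ)/def2-SVP in the gas phase, in electronic energy, above the separated molecules. A second starting point lies on the path itself: the two molecules form a complex, the minimum at the reactant end. The same saddle point then carries a 21.3 kcal/mol barrier at ωB97M-V/def2-TZVP//B3LYP-D3(BJ)/def2-SVP in the gas phase, in electronic energy, above the complex of the two partners. Counted from the complex of the two partners the barrier in electronic energy at B3LYP-D3(BJ)/def2-SVP in the gas phase is 7.1 kcal/mol higher than counted from the separated molecules. Keep basis-set superposition in mind: with a double-zeta basis, partners that sit close use each other's basis functions, so the complex and the saddle point both come out a few kcal/mol too low relative to the separated molecules.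

What happens to the figure when the geometries stay and the energy method changes? Set side by side, on the geometries optimised at B3LYP-D3(BJ)/def2-SVP, the saddle point's and those of the minima on both sides, the barrier in electronic energy above the separated molecules in the gas phase comes to 10.4 kcal/mol at B3LYP-D3(BJ)/def2-SVP, 15.2 kcal/mol at M06-2X/6-311+G(d,p), 13.4 kcal/mol at PBE0-D3(BJ)/def2-TZVP and 16.3 kcal/mol at ωB97M-V/def2-TZVP. Measured against the level of the geometries, from B3LYP-D3(BJ)/def2-SVP to M06-2X/6-311+G(d,p)//B3LYP-D3(BJ)/def2-SVP the barrier, counted from the separated molecules, rises by 4.8 kcal/mol; both barriers are in electronic energy in the gas phase. For the remaining hybrid functional on the same footing, from B3LYP-D3(BJ)/def2-SVP to PBE0-D3(BJ)/def2-TZVP//B3LYP-D3(BJ)/def2-SVP the barrier, counted from the separated molecules, rises by 3.0 kcal/mol; both barriers are in electronic energy in the gas phase.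

Where does the step lead? In the product, N8, N1, N3, C6 and C5 form a new ring that shares C5-C6 with the anhydride ring. The path has a reaction energy of -15.0 kcal/mol at B3LYP-D3(BJ)/def2-SVP in the gas phase, in electronic energy, between the minima at the two ends of the path. The same path has a reaction energy of -19.2 kcal/mol at ωB97M-V/def2-TZVP//B3LYP-D3(BJ)/def2-SVP in the gas phase, in electronic energy, between the minima at the two ends of the path.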